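The forecaster's first thought on seeing `FC(c1cc(cc(c1)F)[C@@H](O)c1ncnc(c1)N1CCc2c(c[cH:9][cH:4][c:7]12)C(=O)NCCO)(F)F.[CH3:8]>>O[C@@H](c1ncnc(c1)N1[C:7]2[C@H:4]([CH:9]=CC(C(=O)NCCO)=C2CC1)[CH3:8])c1cc(cc(F)c1)C(F)(F)F` concerned C4. The step is an addition of a small carbon radical to a ring carbon of a six-membered aromatic ring. The forecaster reasoned that the hydrogen-bearing ring carbon C4 would turn from flat to tetrahedral as C4-C8 formed. It argued that the step would give up the aromatic ring for a new carbon-carbon single bond. The forecaster expected that loss to demand a barrier, and it thought the loss would come early. The forecaster assumed a plain benzene ring as the reference case, and the substituents here should lower that cost somewhat. Attack at C4 should place the unpaired spin on C7, on C9 and on the ring carbon para to C4. The ring nitrogen on C7 should stabilise the spin there, even with its lone pair partly drawn toward the pyrimidine ring. The amide carbonyl on the para carbon should spread the spin as well. The forecaster judged this pairing of a donor and an acceptor to be favorable. The forecaster judged the methyl radical nearly neutral in polarity and expected only small polar effects. The forecaster argued that dispersion attraction to the large molecule would lower the transition state further. It concluded that the barrier would fall below the benzene case. The forecaster pictured an early transition state, and C4-C8 should remain long there.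

In what follows, counting starts at the separate molecules, in gas-phase electronic energy. Behind the energies and coordinates stands a neural network potential named OrbMol v2. The calculation arrives at a barrier that comes to 6.4 kcal/mol. The blind guess of 7.0 kcal/mol for the barrier lies 0.6 kcal/mol over the calculated value. Next comes a reaction energy that comes to -20.2 kcal/mol between the separated, relaxed molecules of both sides. In the ring, C4 is bonded to C7 and to C9. The computed geometries give C4-C7 measuring 1.38 Å at the start of the path, beside C9-C4 of length 1.39 Å in the path's first minimum. Then come C4-C7 at 1.41 Å at the saddle and C9-C4 at 1.42 Å at the saddle. The ring closes this account with C4-C7 of length 1.49 Å at the product end and C9-C4 at 1.50 Å at the product end of the path. For the new bond, the optimised structures hold C4-C8 at 1.55 Å at the product end of the path and C4-C8 at 2.22 Å at the saddle. The forecast of 2.31 Å for C4-C8 is 0.09 Å longer than the calculated value. The path was traced from a single initial conformer. The potential mimics ωB97M-V/def2-TZVPD. A fit to DFT on related steps raised the energy of the separated reactants by four tenths of a kcal/mol.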